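`C[Si](C)(C)O[C:5](=[CH2:3])[CH2:7][O:9][C:6](C)=[S:1]`

Let us stand at the board and start with what hangs on the reacting atoms. C5 carries the trimethylsilyloxy group and is double-bonded to the methylene carbon C3. The other neighbour of C5 is the methylene carbon C7, which bears O9. O9 in turn sits on C6, a thiocarbonyl carbon that holds a methyl group and is double-bonded to S1.

Here is the step as drawn: `C[Si](C)(C)O[C:5](=[CH2:3])[CH2:7][O:9][C:6](C)=[S:1]>>C[Si](C)(C)O[C:5]([CH2:3][S:1][C:6](C)=[O:9])=[CH2:7]`.

As drawn, from left to right, this step is a concerted [3,3] rearrangement of an O-allylic thiono compound to the S-allylic thiolo compound.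

Reading across the two sides, S1-C3 forms and O9-C7 breaks. C6-O9 rises to a double bond and S1-C6 drops to a single bond. C7-C5 rises to a double bond and C5-C3 drops to a single bond. At the saddle point the six reacting atoms form a ring, and its shape is a chair. We optimise the saddle point and the minima on both sides at B3LYP-D3(BJ)/def2-SVP, and every other level we use is a single point on those geometries.

So we have some open questions. How high is this barrier at each level? How far does the number differ from one level to another? And what does each level give for the reaction energy?

Barriers are counted from the reactant at its lowest located minimum; unless something else is named they are given in electronic energy, in the gas phase, at B3LYP-D3(BJ)/def2-SVP.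

Let us take the shifts in turn, beginning with a change of basis set alone: set against B3LYP-D3(BJ)/def2-SVP, B3LYP-D3(BJ)/6-31G(d)//B3LYP-D3(BJ)/def2-SVP moves the barrier, counted from the reactant at its lowest located minimum, by 0.6 kcal/mol, which counts as about the same, both in electronic energy in the gas phase. Now we change functional and basis set at once: set against B3LYP-D3(BJ)/def2-SVP, M06-2X/6-311+G(d,p)//B3LYP-D3(BJ)/def2-SVP raises the barrier, counted from the reactant at its lowest located minimum, by 5.9 kcal/mol, both in electronic energy in the gas phase. Another basis set under that same method comes next: set against B3LYP-D3(BJ)/def2-SVP, M06-2X/6-31G(d)//B3LYP-D3(BJ)/def2-SVP raises the barrier, counted from the reactant at its lowest located minimum, by 7.5 kcal/mol, both in electronic energy in the gas phase. Two levels remain, both on the basis set of the geometry's own level, and we take them one at a time. Set against B3LYP-D3(BJ)/def2-SVP, PBE0-D3(BJ)/def2-SVP//B3LYP-D3(BJ)/def2-SVP raises the barrier, counted from the reactant at its lowest located minimum, by 3.5 kcal/mol, both in electronic energy in the gas phase. Then, set against B3LYP-D3(BJ)/def2-SVP, ωB97X-D/def2-SVP//B3LYP-D3(BJ)/def2-SVP raises the barrier, counted from the reactant at its lowest located minimum, by 7.4 kcal/mol, both in electronic energy in the gas phase.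

Now we write up the barriers themselves, keeping the same order of levels. In the calculation, on the geometries optimised at B3LYP-D3(BJ)/def2-SVP, the saddle point's and those of the minima on both sides, the barrier in electronic energy above the reactant at its lowest located minimum in the gas phase comes to 29.2 kcal/mol at B3LYP-D3(BJ)/def2-SVP, 28.6 kcal/mol at B3LYP-D3(BJ)/6-31G(d), 35.1 kcal/mol at M06-2X/6-311+G(d,p), 36.7 kcal/mol at M06-2X/6-31G(d), 32.7 kcal/mol at PBE0-D3(BJ)/def2-SVP and 36.6 kcal/mol at ωB97X-D/def2-SVP.

That leaves the reaction energies, and we keep the same order for them on the board. The calculation starts from a -13.1 kcal/mol reaction energy at B3LYP-D3(BJ)/def2-SVP in the gas phase, in electronic energy, between the reactant and the product, each at its lowest located minimum, and beside it we write a -12.2 kcal/mol reaction energy at B3LYP-D3(BJ)/6-31G(d)//B3LYP-D3(BJ)/def2-SVP in the gas phase, in electronic energy, between the reactant and the product, each at its lowest located minimum. The next pair on the board is a -13.1 kcal/mol reaction energy at M06-2X/6-311+G(d,p)//B3LYP-D3(BJ)/def2-SVP in the gas phase, in electronic energy, between the reactant and the product, each at its lowest located minimum and a -10.7 kcal/mol reaction energy at M06-2X/6-31G(d)//B3LYP-D3(BJ)/def2-SVP in the gas phase, in electronic energy, between the reactant and the product, each at its lowest located minimum. The remaining two entries are a -13.4 kcal/mol reaction energy at PBE0-D3(BJ)/def2-SVP//B3LYP-D3(BJ)/def2-SVP in the gas phase, in electronic energy, between the reactant and the product, each at its lowest located minimum and a -12.5 kcal/mol reaction energy at ωB97X-D/def2-SVP//B3LYP-D3(BJ)/def2-SVP in the gas phase, in electronic energy, between the reactant and the product, each at its lowest located minimum.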